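`Cl[C:3]#[N+:2][O-:8].C[C:4]1=[CH:5]CCC1=O>>C[C@:4]12C(=O)CC[C@H:5]1[C:3](Cl)=[N:2][O:8]2`

`Cl[C:3]#[N+:2][O-:8].CO[C:4]1=[CH:5]CCC1=O>>CO[C@@:4]12C(=O)CC[C@@H:5]1[C:3](Cl)=[N:2][O:8]2`

The two reactions drawn here belong to one class: read from left to right, each is a 1,3-dipolar cycloaddition of a nitrile oxide to an alkene.

Both reactions use the same nitrile oxide and the same ring skeleton in the alkene. In the nitrile oxide, C3 carries a chlorine and is triple-bonded to N2; N2 has the positive formal charge and O8 the negative one. The alkene partner is a cyclopentenone, a five-membered carbon ring with a ketone in it. Its double bond is C5-C4: C4 stands next to the ketone carbon, and C5 carries one hydrogen. In each reaction two bonds form, C3-C5 and O8-C4. C5-C4 drops to a single bond, and C3-N2 goes from a triple to a double bond. Nothing comes apart: every atom stays joined to its old neighbours.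

The one change is the group on C4. The methyl member has a methyl group there; the methoxy member has a methoxy group, joined to C4 through its oxygen. Either way, the group sits directly on an atom that gains a bond.

Each product has two five-membered rings sharing the C5-C4 bond. The new ring runs C3, N2, O8, C4, C5, with the chlorine still on C3. The ketone stays in the old ring, and C4 now carries O8, C5, the ketone carbon and the changed group.

All barriers here are electronic energies in the gas phase; for either member a barrier is the height above the separated molecules; a gap is called only where it is larger than 1.0 kcal/mol; each structure is the one optimised at B3LYP-D3(BJ)/def2-SVP, whatever the level of its energy.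

At M06-2X/def2-TZVP one finds a barrier of 12.8 kcal/mol for the methyl member and of 10.2 kcal/mol for the methoxy member; the gap is 2.6 kcal/mol, and the lower barrier is the methoxy member's.

At ωB97M-V/def2-TZVP, the methyl member has a barrier of 9.7 kcal/mol and the methoxy member one of 7.6 kcal/mol, a gap of 2.1 kcal/mol with the methoxy member as the lower.

The barriers move by -3.1 kcal/mol for the methyl member and by -2.6 kcal/mol for the methoxy member between M06-2X/def2-TZVP and ωB97M-V/def2-TZVP; the methoxy member's barrier less the methyl member's makes a gap of -2.6 kcal/mol before the change and of -2.1 kcal/mol after, a move of 0.5 kcal/mol.

Across 865 counted pairs of 961 reactions in this class, the sizes of the moves have these medians: 3.1 kcal/mol for a barrier, 0.2 kcal/mol for a gap; for eight of ten gaps the move is 0.6 kcal/mol or less; counted over the 479 pairs whose gap is called at M06-2X/def2-TZVP: the same order at ωB97M-V/def2-TZVP in 462, the other order in none, too close to call in 17; this pair is one of those counted.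

Should a further pair of this class come up, the gap at M06-2X/def2-TZVP carries over to ωB97M-V/def2-TZVP as it is, within 0.6 kcal/mol in eight cases of ten; the barriers themselves move at least twice as far: 3.1 kcal/mol in the median against 0.2 kcal/mol; how true either level is lies outside these numbers.

This pair's gap moves by 0.5 kcal/mol, within the allowance of 0.6 kcal/mol; the order of the two holds, with the methoxy member the lower at M06-2X/def2-TZVP as at ωB97M-V/def2-TZVP.

How often such an estimate holds was counted on some computed cases of the class; for further cases it may hold less often.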